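`[CH:6]#[N+:1][CH2-:2].C/[CH:7]=[CH:9]\C1CCCC1`

Notes on this one, for later. Two bonds have to be made: C6-C9 and C2-C7. Nothing is drawn as breaking. The whole reaction, with labels on the reacting atoms: `[CH:6]#[N+:1][CH2-:2].C/[CH:7]=[CH:9]\C1CCCC1>>C[C@@H:7]1[CH2:2][N:1]=[CH:6][C@@H:9]1C1CCCC1`

The step drawn here, read from left to right, is a 1,3-dipolar cycloaddition of a nitrile ylide to an alkene.

Reading the left side: in `[CH:6]#[N+:1][CH2-:2]` the chain runs C6, N1, C2. C6 carries one hydrogen and a triple bond to N1, N1 carries the formal plus charge, and C2 is a methylene end with the formal minus charge. The other partner, `C/[CH:7]=[CH:9]\C1CCCC1`, has its double bond between C7 and C9, with a methyl group on C7 and a cyclopentyl ring on C9.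

Now the right side: `C[C@@H:7]1[CH2:2][N:1]=[CH:6][C@@H:9]1C1CCCC1`. C2 is bonded to C7 and C6 to C9, so the chain C6, N1, C2 and the pair C7, C9 close up into one ring. Counting round the drawn product gives a five-membered ring with one nitrogen in it. C9-C7 drops to a single bond. In the drawn product N1 has a double bond to C6, and neither N1 nor C2 carries a formal charge. The methyl group stays on C7 and the cyclopentyl ring on C9.

That covers the drawings, so on to the path. Here the level is B3LYP-D3(BJ)/def2-SVP in the gas phase, energies are told in electronic energy and a barrier is measured from the complex of the two partners, save where something else is named. By bond order is meant the Wiberg bond order in the IAO basis.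

The pair to watch is C6-C9 and C2-C7: at 25% of the stretch of the path in which the bonds change, the electronic energy at B3LYP-D3(BJ)/def2-SVP in the gas phase is 10.6 kcal/mol above the complex of the two partners, with C6-C9 at 2.52 Å (bond order 0.16), C2-C7 at 2.54 Å (0.16).

Where does the transition state lie? The transition state comes at 34% of the stretch of the path in which the bonds change.

How high does it stand? The saddle point has a barrier that comes to 11.3 kcal/mol above the complex of the two partners, in electronic energy at B3LYP-D3(BJ)/def2-SVP in the gas phase. Beside it stands a barrier that comes to 12.9 kcal/mol above the complex of the two partners, in electronic energy at ωB97M-V/def2-TZVP//B3LYP-D3(BJ)/def2-SVP in the gas phase.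

How far have the two forming bonds moved at that saddle point? At the transition state the two forming bonds stand, on average, at 25% of their change in bond order; under 40% counts as early and over 60% as late, so it is early; the per cent of the stretch measures something else, the place on the way.

And which of C2-C7 and C6-C9 has come further there? At the transition state, C2-C7 and C6-C9 are about equally far along.

Do the two bonds change together along the path, or one after the other? Along the path C2-C7 and C6-C9 change together. The path has a single stage.

Back to C6-C9 and C2-C7: at 96% of the stretch of the path in which the bonds change, the electronic energy at B3LYP-D3(BJ)/def2-SVP in the gas phase is 46.9 kcal/mol below the complex of the two partners, with C6-C9 at 1.73 Å (bond order 0.91), C2-C7 at 1.71 Å (0.93).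

From the point at 96% of that stretch the energy has 16.4 kcal/mol yet to fall to the minimum at the product end of the path. The step has a -63.3 kcal/mol reaction energy between the minima at the two ends of the path, in electronic energy at B3LYP-D3(BJ)/def2-SVP in the gas phase. This step's reaction energy is better taken from ωB97M-V/def2-TZVP, which on the same geometries gives -71.0 kcal/mol.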